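A: Take the drawn reaction: `c1(OC)c(OC)c(ccc1)/[CH:8]=[CH:3]/C(c1sc(nc1C)-c1ccccc1)=O.[CH:2]1=[CH:7][CH:6]=[CH:9]C1>>[C@@H:3]1(C(c2c(nc(s2)-c2ccccc2)C)=O)[C@H:8]([C@@H:2]2C[C@H:9]1[CH:6]=[CH:7]2)c1c(OC)c(ccc1)OC`. In the substrate, C8 and C3 are the alkene carbons. C8 carries the dimethoxyphenyl ring and C3 carries the ketone, whose carbonyl carbon is bonded to a thiazole ring. In the cyclopentadiene, C2-C7 and C6-C9 are the two double bonds, joined through C7-C6, and a methylene carbon closes the five-membered ring between C2 and C9.

B: Which bonds change?

A: C8-C2 and C3-C9 form. C8-C3 drops to a single bond, as do C2-C7 and C6-C9, and C7-C6 rises to a double bond.

A: This is a Diels-Alder reaction.

B: What would somebody expect from the structures?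

A: The forecaster saw the structures, the bonds that change, the method and the questions, and no number. The forecaster reasoned that the diene was locked in the reactive shape and very electron rich for its size, so the intrinsic barrier should be low. It reasoned that the ketone and the electron-poor thiazole ring would lower the acceptor orbital.

B: And the dimethoxyphenyl group?

A: The forecaster expected that group to work against this, since its conjugation with the alkene would be partly lost at the transition state. It judged that a beta-aryl enone would be noticeably less reactive than a simple vinyl ketone. The forecaster assumed that dispersion contact between the two molecules would pull the number down and that no entropy penalty would count. It guessed one figure for the barrier from these arguments.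

B: What about the two forming bonds?

A: The forecaster reasoned that polarisation by the ketone would make C8 the electrophilic end, so C8-C2 should be the shorter distance. The forecaster thought that the aryl group on C8 would temper this and keep the difference moderate. It guessed one distance for each bond.

B: Now the calculation.

A: The source of both geometries and energies is a neural network potential, OrbMol v2. The potential was built to copy ωB97M-V/def2-TZVPD. Geometries and energies both carry a correction from a small network taught on like steps at the potential's target DFT level.

A: The scale is gas-phase electronic energy, from the separated molecules.

B: How high is the step?

A: The transition state stands at a barrier that comes to 12.3 kcal/mol. The blind guess of 13.0 kcal/mol for the barrier turned out 0.7 kcal/mol too high. The step as a whole carries a -25.6 kcal/mol reaction energy, between the separate, relaxed molecules of the two sides. The barrier belongs to one starting conformer.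

B: How far have the bonds changed at the transition state?

A: Wiberg bond orders and charges were computed with GFN2-xTB. The new bonds show C8-C2 with a bond order of 0.36 at the transition state and C3-C9 with a bond order of 0.27. The alkene of the substrate has C8-C3 with a bond order of 1.40. The diene part has C2-C7 with a bond order of 1.43, C7-C6 with a bond order of 1.40 and C6-C9 with a bond order of 1.48.

B: Has charge moved between the molecules?

A: The substrate has taken up electron density at the saddle point, and the cyclopentadiene has given up electron density at the transition state.

B: What do the new bonds look like once made?

A: They stand at a C8-C2 distance of 1.57 Å at the path's product end and a C3-C9 distance of 1.58 Å at the path's end.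

B: And the distances at the saddle point?

A: Next comes a C8-C2 distance of 2.12 Å at the saddle. The forecast of 2.13 Å for C8-C2 came out 0.01 Å too long. The other new bond shows C3-C9 of length 2.28 Å in the transition state. The guess of 2.38 Å for C3-C9 ended up 0.10 Å too long. The carbonyl group on the alkene lies away from the diene (exo), and the other approach is not told here.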